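`COC(=O)[C:2]1([C:7](=O)[N:5]=[N+:9]=[N-:1])CCC1>>COC(=O)[C:2]1([N:5]=[C:7]=O)CCC1.[N:9]#[N:1]`

`O=[C:7]([N:5]=[N+:9]=[N-:1])[C:2]1(C2OCCO2)CCC1>>[N:1]#[N:9].O=[C:7]=[N:5][C:2]1(C2OCCO2)CCC1`

The pair shown is made of two reactions of a single class: each time, from left to right as drawn, a Curtius rearrangement.

The single change between the two structures is the group on C2: a methoxycarbonyl group in the methoxycarbonyl member, a 1,3-dioxolan-2-yl group in the 1,3-dioxolan-2-yl member. On the left-hand side of each reaction stands one molecule, an acyl azide: C2 belongs to a four-membered carbon ring and is bonded to the carbonyl carbon C7, and C7 carries the nitrogen chain N5, N9, N1. On the right-hand side of each stand two molecules, an isocyanate and dinitrogen. In the isocyanate, N5 is bonded to C2 and to C7; the dinitrogen is made of N9 and N1. The bond changes are the same in both members. C2-N5 forms, a bond absent from the left-hand side. C2-C7 breaks and N5-N9 breaks. C7-N5 rises to a double bond, and N9-N1 rises to a triple bond. The changed group is bonded directly to C2 on both sides, and C2 is an atom whose bonds change: on the left-hand side the group shares C2 with C7, on the right-hand side with N5. None of the changing bonds lies within the group.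

Both reaction energies are defined alike: the difference between the separate, relaxed molecules of the two sides, with the left-hand side subtracted; the same structures, those optimised at B3LYP-D3(BJ)/def2-SVP, are used at both levels; reaction energies are ranked with their signs, the more negative being the lower, and not ranked at 1.0 kcal/mol or less apart; neither the kind of energy nor the medium changes: each number is an electronic reaction energy in the gas phase.

At B3LYP-D3(BJ)/def2-SVP the reaction energy of the methoxycarbonyl member is -45.0 kcal/mol and that of the 1,3-dioxolan-2-yl member -48.7 kcal/mol; the two differ by 3.7 kcal/mol, with the 1,3-dioxolan-2-yl member the lower.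

Taken at B3LYP-D3(BJ)/def2-TZVP, the reaction energy is -49.5 kcal/mol in the methoxycarbonyl member's case and -53.6 kcal/mol in the 1,3-dioxolan-2-yl member's, so that the 1,3-dioxolan-2-yl member lies 4.1 kcal/mol lower.

The 1,3-dioxolan-2-yl member's reaction energy less the methoxycarbonyl member's equals the energy of an exchange on paper, in which the 1,3-dioxolan-2-yl member's reaction runs forwards and the methoxycarbonyl member's backwards.

As the level changes, the methoxycarbonyl member's reaction energy shifts by -4.5 kcal/mol, the 1,3-dioxolan-2-yl member's by -4.9 kcal/mol: the difference goes from -3.7 kcal/mol to -4.1 kcal/mol, a change of 0.4 kcal/mol.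

For 297 counted pairs from 203 reactions of the class, one reaction energy shifts by 4.9 kcal/mol and a pair's difference by 0.2 kcal/mol (median sizes); in eight pairs out of ten the difference changes by 0.5 kcal/mol at most; a lower member is named at B3LYP-D3(BJ)/def2-SVP in 148 pairs; at B3LYP-D3(BJ)/def2-TZVP that member stays lower in 136, gives way in none, and the call is too close in 12; this pair was itself counted for the class.

In the case of one more pair from this class, no correction is applied: the difference at B3LYP-D3(BJ)/def2-SVP is taken over at B3LYP-D3(BJ)/def2-TZVP, and eight times out of ten that misses by 0.5 kcal/mol or less; of the 148 ranked pairs the ranking survives in 136; one reaction energy alone shifts by 4.9 kcal/mol in the median, at least double the 0.2 kcal/mol of a difference; what is measured is the change of level, not the error of either level.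

Held against that rule, this pair's difference changes by 0.4 kcal/mol, within the rule's 0.5 kcal/mol; the 1,3-dioxolan-2-yl member stays the lower member, at B3LYP-D3(BJ)/def2-SVP and at B3LYP-D3(BJ)/def2-TZVP.

How often such an estimate holds was counted on some computed cases of the class; for further cases it may hold less often.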